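`FC(F)(F)O[C@H:4]1[CH:5]=[CH:2][S:8]1>>FC(F)(F)O/[CH:4]=[CH:5]/[CH:2]=[S:8]`

`Fc1ccc([C@H:4]2[CH:5]=[CH:2][S:8]2)cc1>>Fc1ccc(/[CH:4]=[CH:5]/[CH:2]=[S:8])cc1`

The two reactions shown share their class: either one, taken from left to right as drawn, is a four-electron ring opening of a 2H-thiete.

In both reactions the same four labelled atoms carry the change: C4, C5, C2 and S8. On the left-hand side of the trifluoromethoxy member and of the 4-fluorophenyl member, these atoms form a four-membered ring with a double bond between C2 and C5, and C4 bears one hydrogen and the varied group. On the right-hand side of each member the ring is gone, and the four atoms stand in an open chain in the sequence C4, C5, C2, S8. S8-C4 breaks. S8-C2 rises to a double bond, C5-C4 rises to a double bond, and C2-C5 drops to a single bond. The one group that is changed is the group on C4: a trifluoromethoxy group, joined to C4 through its oxygen, in the one member, and a 4-fluorophenyl group, joined to C4 through a ring carbon, in the other. On both sides of each reaction this group sits directly on C4, an atom whose bonds change. On the left-hand side, C4 is the ring atom bonded to S8; on the right-hand side, it is the chain end opposite S8.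

Reactants and products keep the structures optimised at B3LYP-D3(BJ)/def2-SVP, at whichever level their energy is computed; the four reaction energies are electronic energies, computed for the gas phase; a reaction energy is, for both members, the difference between the reactant and the product, each at its lowest located minimum, left-hand side subtracted from right-hand side; lower means more negative or less positive, and a lower member is named only where the two differ by more than 1.0 kcal/mol.

The trifluoromethoxy member has a reaction energy of -7.5 kcal/mol at M06-2X/def2-TZVP, the 4-fluorophenyl member one of -9.1 kcal/mol: the 4-fluorophenyl member is lower in reaction energy by 1.6 kcal/mol.

The reaction energies at ωB97M-V/def2-TZVP are -5.8 kcal/mol (the trifluoromethoxy member) and -7.1 kcal/mol (the 4-fluorophenyl member); the two differ by 1.3 kcal/mol, with the 4-fluorophenyl member the lower.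

The 4-fluorophenyl member's reaction energy less the trifluoromethoxy member's equals the energy of an exchange on paper, in which the 4-fluorophenyl member's reaction runs forwards and the trifluoromethoxy member's backwards.

As the level changes, the trifluoromethoxy member's reaction energy shifts by +1.7 kcal/mol, the 4-fluorophenyl member's by +2.0 kcal/mol: the difference goes from -1.6 kcal/mol to -1.3 kcal/mol, a change of 0.3 kcal/mol.

The count for this class covers 120 pairs built from 97 reactions: 0.4 kcal/mol is the median size of a difference's change, 1.4 kcal/mol that of a reaction energy's shift; in eight pairs out of ten the change is 0.7 kcal/mol or less; of 87 pairs with a lower member at M06-2X/def2-TZVP, that member is still the lower at ωB97M-V/def2-TZVP in 84, the other one in none, and the call is too close in 3; this pair was itself counted for the class.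

On a further pair from this class, carry the difference at M06-2X/def2-TZVP over unchanged; eight times out of ten the difference at ωB97M-V/def2-TZVP lies within 0.7 kcal/mol of that; the lower member stays the lower in 84 of 87 pairs that can be ranked; single reaction energies are shifted at least twice as much, 1.4 kcal/mol against 0.4 kcal/mol in the median; what is measured is the change of level, not the error of either level.

This pair's own difference changes by 0.3 kcal/mol between the two settings, within the rule's 0.7 kcal/mol; at M06-2X/def2-TZVP as at ωB97M-V/def2-TZVP, the lower reaction energy belongs to the 4-fluorophenyl member.

How often such an estimate holds was counted on some computed cases of the class; for further cases it may hold less often.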